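What is on the board today? `[H]/[N:8]=[CH:6]/[C:11](C)=[C:10]=[NH:3]` and `O=[CH:12]O` open the first reaction. `C[CH:14]=[O:2]` and `C/[CH:13]=[CH:1]\N` open the second reaction.

Go back to the opening chain and read it atom by atom. N8 carries a hydrogen and stands in a double bond to C6, a carbon with one hydrogen of its own. A single bond joins C6 to C11, and C11 bears a methyl group. From C11 a double bond runs to C10, and from C10 another double bond runs on to N3, which carries a hydrogen. You are looking at an imine at one end of the chain and a ketenimine at the other, with C10 holding two double bonds and carrying no hydrogen. Beside it stands formic acid. Its carbon, C12, carries a carbonyl oxygen, a hydroxyl group and the hydrogen H12.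

Now turn to the product, `[H]/[N:3]=[C:10]([C:12](=O)O)/[C:11](C)=[CH:6]\[NH2:8]`. What has changed? C12-C10 forms, and the carboxyl group of formic acid now sits on the chain at C10. C12-H12 breaks and N8-H12 forms: H12 has left carbon and stands on nitrogen, and N8 ends as an amino group with two hydrogens. Along the chain the double bonds have shifted: N8-C6 drops to a single bond, C11-C6 rises to a double bond and C10-C11 drops to a single bond. Between C10 and N3 both drawings show a double bond, and N3 keeps its hydrogen. The methyl group stays on C11. What you have at the end and lacked at the start is a carbon-carbon bond from the chain to the carboxyl group, an amino group on a carbon-carbon double bond, and an imine at C10 where the ketenimine stood. At the saddle point six of the seven named atoms form a ring: N8, C6, C11, C10, C12 and H12. N3 stands outside that ring.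

Now to the second reaction. Acetaldehyde is the carbonyl structure here: C14 carries a methyl group and a hydrogen and stands in a double bond to O2. The other structure is an enamine: C13 and C1 are joined by a double bond, C13 bears a methyl group, C1 bears an amino group, and each of these carbons carries one hydrogen. The product is `C[C@H:14]1[O:2][C@@H:1](N)[C@H:13]1C`. C14-C13 forms and O2-C1 forms. C14-O2 drops to a single bond, and C1-C13 drops to a single bond. Walk round the product: C14, O2, C1, C13 and back to C14 make a four-membered ring of three carbons and an oxygen. C14 and C13 each keep their methyl group, and C1 now holds the ring oxygen and the amino group on one carbon. The drawing marks C14, C1 and C13 as stereocentres. At the saddle point of this reaction the reacting atoms form a ring of four atoms.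

Look back over both drawings. Each reaction joins carbon to carbon, and each forms two bonds. The first reaction ends as an open chain, the second reaction as a ring. In the first reaction the hydrogens sit on the two nitrogens, on the imine carbon and on the methyl group of the chain, and in formic acid on the carbon and on the hydroxyl oxygen. In the second reaction they sit on the methyl groups, on the aldehyde carbon, on the two carbons of the double bond and on the amino nitrogen. Now set the two reactions next to each other: in the first reaction a hydrogen is among the atoms whose bonds form or break, in the second reaction none is; both start from two molecules and end as one; the two are paired because their electronic barriers lie within 5.0 kcal/mol, their heavy atoms within three, they share no molecule and are not of one class.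

All barriers here stand at ωB97M-V/def2-TZVP on geometries from B3LYP-D3(BJ)/def2-SVP in the gas phase; each barrier is counted from the separated molecules. A frequency calculation at B3LYP-D3(BJ)/def2-SVP gives the zero-point and thermal terms; the temperature is 298.15 K. The barrier of the first reaction, kind by kind, in kcal/mol: 31.1 (electronic energy), 29.4 (with zero-point energy), 28.9 (enthalpy), 41.3 (free energy, harmonic, 1 atm), 39.8 (free energy, low modes after Grimme, 1 M). From electronic energy to free energy, the second reaction's barrier in kcal/mol reads 30.9 (electronic energy), 33.1 (zero-point energy added), 31.9 (enthalpy), 46.2 (free energy, harmonic, 1 atm), 44.2 (free energy, low modes after Grimme, 1 M). From 1 atm to 1 M both free-energy barriers fall by 1.9 kcal/mol at 298.15 K (RT ln 24.46): in each reaction two molecules become one saddle point. Apart from the standard state, the last step moves the first reaction's barrier by about +0.4 and the second's by about 0.0 kcal/mol: the low modes' treatment after Grimme.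

In electronic energy the two barriers lie within 1.0 kcal/mol of each other; in free energy (low modes after Grimme, 1 M) the second reaction's is the higher by 4.4 kcal/mol. Zero-point energy gives -3.9, the step to enthalpy +0.7, the step to free energy -1.9 and the last step +0.5 kcal/mol to the first reaction's barrier less the second's: in sum -4.6 kcal/mol, from +0.2 kcal/mol in electronic energy to -4.4 kcal/mol in free energy (low modes after Grimme, 1 M); a plus raises the first reaction's barrier against the second's. Of the four steps zero-point energy moves the gap most; among pairs of this kind (a hydrogen at the changing bonds in one reaction alone; both from two molecules to one) chosen as this one is, computed alike, in which one step leads at all, it is that step in 57 of every 100; what zero-point energy gives, the step to enthalpy takes back in part. Adding zero-point energy moves the first reaction's barrier by -1.7 and the second reaction's by +2.2 kcal/mol: the first reaction's step is the lower.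

C12-H12 breaks in formic acid, at the carbon that also carries the carbonyl oxygen and the hydroxyl group. Counted off the drawings, the first reaction has eight bonds to hydrogen at its start and the second eleven. Above 2,500 cm-1 the first reaction has eight modes in the two separate molecules and seven at the saddle point, the second eleven and eleven; in both the first count equals the number of bonds to hydrogen atoms; in the first reaction one bond to hydrogen breaks, C12-H12, and one such mode is missing at the saddle point; in the second reaction none breaks and none is missing. The modes above 2,500 cm-1 move the first reaction's barrier by -4.3 and the second's by -0.2 kcal/mol: the first reaction's part is the lower; all other modes together move the first's by +2.6 and the second's by +2.4 kcal/mol. The zero-point step is the lower where a hydrogen is among the atoms whose bonds form or break, as in 67 of 100 pairs of this kind; here every pair of the kind is counted, whichever step leads, and only the two zero-point steps are compared. In the first reaction one stretch of a bond to hydrogen, a mode above 2,500 cm-1, is there in the two separate molecules and not at the saddle point: that of the bond that breaks; its zero-point energy comes off the barrier; of the gap of 4.1 kcal/mol that the modes above 2,500 cm-1 put between the two zero-point steps, all other modes together close 0.2 kcal/mol again.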